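`CNC[CH:2](C)[CH:6]([OH:7])[OH:5]`

Notes to self on one fragmentation step, forecast set beside calculation. On seeing the structures, the forecaster thought of an elimination at one carbon, where C6 would give up both its hydrogen and its carbon neighbour. The forecaster reasoned that the electrons of the breaking carbon-carbon bond would stay with C2. It reasoned that the carbon left over would be divalent and would be made tolerable by the lone pairs of its two hydroxyl oxygens. The forecaster argued that the reactant would trade two bonds for one new bond plus a divalent carbon, so the products should lie high above the reactant. The forecaster judged that the amine would stabilise neither fragment much, and it thought the methyl group on C2 would help only slightly. It expected the barrier to top that reaction energy, because the hydrogen would have to sit in a three-centre arrangement with the carbon-carbon bond largely gone. From the energy cost the forecaster inferred that the transition state should look like the products. The C6-C2 separation was expected to be stretched beyond a normal single bond. The C6-H6 bond was expected to be noticeably lengthened, with the hydrogen not completely handed over.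

Now what I can read off the drawings myself. The reactant is `CNCC(C)C(O)O`, and the labelled step is `CNC[CH:2](C)[CH:6]([OH:7])[OH:5]>>[H]/[O+:7]=[C-:6]/[OH:5].CNC[CH2:2]C`. C6 carries H6, the two hydroxyl oxygens O5 and O7, and C2. Between reactant and products C6-H6 breaks, C6-C2 breaks and C2-H6 forms. The products are `[H]/[O+:7]=[C-:6]/[OH:5]` and `C[CH2:2]CNC`. The three reacting atoms C6, C2 and H6 make a ring of three at the saddle point.

Geometry comes next in these notes. The calculation gives lengths of 1.65 Å for C2-H6 and 1.15 Å for C6-H6 and 2.37 Å for C6-C2 at the transition state. For the two bonds to the hydrogen: C2-H6 at the transition state, 1.65 Å, is longer than C6-H6, 1.15 Å.

A convention I need before going on: bond orders are Wiberg bond orders in the IAO basis and charges are IAO charges, at B3LYP-D3(BJ)/def2-SVP on the data set's geometries. The calculation gives a C6-C2 bond order of 0.54 at the transition state, a C6-H6 bond order of 0.74 and a C2-H6 bond order of 0.18. On how much of its change each has made: C6-C2 has made 43% of its change in bond order, and C6-H6 has made 21% of its change in bond order. For the new bond, C2-H6 has made 19% of its change in bond order. Over all three, on average the three forming and breaking bonds stand at 28% of their change in bond order. The two carbon-oxygen bonds show a C6-O7 bond order of 1.08 and a C6-O5 bond order of 1.18. The charges the calculation gives are 0.17 e on C6, 0.17 e on H6 and -0.24 e on C2.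

Then the energies, with their convention: unless something else is named, an energy here is an electronic energy at B3LYP-D3/TZVP in the gas phase, and a barrier is counted from the reactant as the data set optimised it on its own. The RGD1 data set gives the energies, at B3LYP-D3/TZVP; ours, on the set's geometries, are the bond orders and charges, at B3LYP-D3(BJ)/def2-SVP; the set assigned the saddle point to this reaction with a trained classifier, and it reports no path followed from it at a DFT level. The calculation gives an 80.5 kcal/mol barrier in electronic energy at B3LYP-D3/TZVP in the gas phase (above the reactant as the data set optimised it on its own). Between the two sides it gives a reaction energy of 56.2 kcal/mol in electronic energy at B3LYP-D3/TZVP in the gas phase (between the molecules of the two sides, each as the data set optimised it on its own). For the back reaction it gives a 24.3 kcal/mol reverse barrier in electronic energy at B3LYP-D3/TZVP in the gas phase (above the separate products, each as the data set optimised it on its own).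

Verdicts, item by item. On the barrier: the blind forecast of 82.0 kcal/mol for the barrier in electronic energy at B3LYP-D3/TZVP in the gas phase (above the reactant as the data set optimised it on its own) was 1.5 kcal/mol too high, which counts as a hit. On the carbon-hydrogen bond that breaks: the blind forecast of 1.35 Å for C6-H6 at the transition state was 0.20 Å too long. On the carbon-carbon bond: the forecast of 2.15 Å for C6-C2 was 0.22 Å too short. On the position of the saddle point: the blind forecast that the transition state would be late does not hold: this is an early transition state.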